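The first thought on seeing the structures went to the two ends of the chain: `COC(=O)[C:9]([C:1](C(F)F)=[CH2:8])=[N+:5]=[N-:2]>>COC(=O)[C:9]1=[C:1](C(F)F)[CH2:8][N:2]=[N:5]1`. As drawn, from left to right, this step is a 1,5-electrocyclisation of a vinyldiazo compound to a 3H-pyrazole. Read atom by atom, C9 carries the ester group and the diazo unit, with N5 bound to C9 and N2 at the open end, while C1 carries the difluoromethyl group and the methylene carbon C8. The molecule on the right holds a five-membered ring. C8-N2 forms, C1-C9 rises to a double bond, and C8-C1 and C9-N5 drop to single bonds.

What could be said of the cost from the drawings alone? The forecaster reasoned that N2 would attack C8 and that the double bonds would shift in one concerted movement. It reasoned that the ester group would draw electron density from the diazo carbon C9 and that this would make the diazo unit less nucleophilic. That should raise the barrier. The difluoromethyl group on C1 should make C8 somewhat more receptive to N2 and should partly offset the ester. For the transition state the forecaster pictured a new bond about midway between the starting arrangement and the final ring bond, and it judged that the structure would be central.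

Three things now have to be checked: how high the climb is, where C8 and N2 stand at its top, and how far each bond has come. Energies need a stated footing: the level is ωB97M-V/def2-TZVP//B3LYP-D3(BJ)/def2-SVP in the gas phase and the energies are given in electronic energy, unless something else is named; a barrier is counted from the minimum at the reactant end of the path. Is the ring worth forming at all? The calculation finds a reaction energy of -8.2 kcal/mol in electronic energy between the minima at the two ends of the path at ωB97M-V/def2-TZVP//B3LYP-D3(BJ)/def2-SVP in the gas phase. And the price of getting there? The climb comes out as a 29.9 kcal/mol barrier in electronic energy above the minimum at the reactant end of the path at ωB97M-V/def2-TZVP//B3LYP-D3(BJ)/def2-SVP in the gas phase. The blind forecast of 23.0 kcal/mol for the barrier in electronic energy above the minimum at the reactant end of the path at ωB97M-V/def2-TZVP//B3LYP-D3(BJ)/def2-SVP in the gas phase came out 6.9 kcal/mol too low.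

An energy alone leaves the geometry open, and the next thing to know is how close the two reacting atoms have come at the top of the climb. The optimised structure has C8-N2 measuring 2.15 Å at the transition state. The forecast of 2.20 Å for C8-N2 came out 0.05 Å too long, which counts as a hit. Is that close? A yardstick is needed, and the path supplies it with C8-N2 measuring 1.46 Å at the product end of the path.

A distance still says nothing direct about how much bond exists, so the question moves to the electrons shared. The measure needs naming: bond orders are Wiberg bond orders in the IAO basis and charges are IAO charges, at B3LYP-D3(BJ)/def2-SVP. The new link carries a C8-N2 bond order of 0.46 at the transition state, and C8-N2 stands at 42% of its change in bond order. What of three other bonds in the chain? They stand with a C1-C9 bond order of 1.37, a C8-C1 bond order of 1.42 and an N5-N2 bond order of 2.14. On where the structure sits along the path, the blind forecast that the transition state would be central holds: this is a central transition state.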